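Exam question: which bonds change in the step `COC(OC)c1cccc([C:4]2=[CH:3][C:9](=[O:8])[C:2](=[O:10])[O:1]2)c1>>COC(OC)c1cccc([C:4]([CH:3]=[C:9]=[O:8])=[O:1])c1.[C-:2]#[O+:10]`, and how high is its barrier?

As drawn, C4 carries the aryl ring, and that ring bears, in the meta position, an acetal carbon with two methoxy groups and one hydrogen. The five-membered ring of the reactant runs through O1, C2, C9, C3 and C4 and back to O1. Next to C4 stands C3, which carries the one hydrogen of this ring and is joined to C4 by a double bond. C9 carries the ketone oxygen O8, and C2 carries the carbonyl oxygen O10, so the ring holds two adjacent carbonyl carbons, and O1 ties C2 back to C4 as a lactone.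

The products are `COC(OC)c1cccc([C:4](=[O:1])[CH:3]=[C:9]=[O:8])c1` and carbon monoxide, `[C-:2]#[O+:10]`. Carbon monoxide holds C2 and O10 and nothing else, so C2 must lose both of its other ring connections: O1-C2 breaks and C2-C9 breaks. Two bonds break in this step and none forms. C2-O10 becomes the triple bond of the free molecule. O1 is left bound to C4 alone, and O1-C4 rises to a double bond, which makes C4 the carbon of a new aryl ketone. C9 is left with O8 and C3, and C9-C3 rises to a double bond, which gives the ketene end of the open chain. C3-C4 drops to a single bond. C9-O8 is drawn double on both sides of the arrow. The aryl ring and the acetal carbon with its methoxy groups appear unchanged in the open-chain product.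

Each number in a solvent rests on single points at the gas-phase geometries, in electronic energy at B3LYP-D3(BJ)/def2-SVP, and is set against the gas phase; the barrier is counted from the minimum at the reactant end of the path; up to 0.5 kcal/mol counts as about the same. For this loss of carbon monoxide the calculation finds a barrier of 28.6 kcal/mol in the gas phase. With the conductor-like model, acetonitrile raises the barrier by 3.3 kcal/mol; toluene raises it by 1.8 kcal/mol. With SMD, acetonitrile raises the barrier by 4.5 kcal/mol; toluene raises it by 2.9 kcal/mol. For acetonitrile SMD leaves the barrier 1.2 kcal/mol above the conductor-like model's, the larger of the two gaps between the models. Charges are IAO charges. The labelled atoms are the ring atoms O1, C2, C9, C3 and C4 with the carbonyl oxygens O8 and O10, and at them O1-C2 and C2-C9 break, O1-C4 and C9-C3 rise to double bonds, C3-C4 drops to a single bond, and C2-O10 becomes a triple bond. Signs aside, the labelled atoms bear about as much charge at the transition state as at the reactant end of the path. In every 100 steps computed alike whose labelled atoms bear about as much charge, signs aside, at the transition state, acetonitrile in the conductor-like model lowers the barrier in 46, raises it in 18 and leaves it about the same in 36: this step belongs to the 18 with the higher barrier; in SMD acetonitrile raises this step's barrier.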